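The forecaster could see the drawn structures, the list of bonds that change, and the method to be applied; it saw no geometry of the saddle point, no energy and no bond order. The reactant `C[C:8](C)([CH2:7][CH2:9]N)[N:3]=O` carries a nitroso group on a carbon, C8, that also bears two methyl groups and the methylene C7. C7 is joined to a second methylene, C9, and C9 bears the amino group. The products are `C=C(C)C` and `NCN=O`. With labels the step reads `C[C:8](C)([N:3]=O)[CH2:7][CH2:9]N>>C[C:8](C)=[CH2:7].N[CH2:9][N:3]=O`. Read off the drawing, C9-N3 forms, C7-C9 breaks, C8-N3 breaks, and C8-C7 rises to a double bond. The four reacting atoms N3, C8, C7 and C9 close a ring of four atoms at the transition state.

From this the forecaster reasoned that electrons moving around so small a cycle should meet an unfavourable arrangement for a thermal process, and that the barrier would therefore be high. It expected some relief from the groups at the reacting atoms. The forecaster thought that the two methyl groups could support positive character at C8 as the nitroso nitrogen departs. The forecaster argued that the amino lone pair might donate into C9 as its link to C7 weakens, so that N3 could engage that carbon. The forecaster judged the bonds made and the bonds given up to be matched in kind, and it expected a central transition state on that ground. Both carbon-nitrogen contacts should then be stretched, in the forecaster's view, and the departing one was expected to be the shorter of the two.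

The geometry comes next. In the reactant minimum the optimised structure has a C8-N3 distance of 1.52 Å at the reactant end of the path and a C7-C9 distance of 1.54 Å. At the saddle point the new contact appears as a C9-N3 distance of 2.18 Å at the transition state, against a C9-N3 distance of 1.51 Å at the product end of the path. On this contact, the blind forecast of 2.15 Å for C9-N3 at the transition state is 0.03 Å shorter than the calculated value and counts as a hit. The old link of the nitroso group to the carbon with the two methyl groups is found as a C8-N3 distance of 1.65 Å. The forecast of 2.05 Å for C8-N3 is 0.40 Å longer than the calculated value. The carbon-carbon link of the two methylene groups stands as a C7-C9 distance of 2.60 Å.

How far has each bond come at this point? A convention is needed for that: bond orders are Wiberg bond orders in the IAO basis and charges are IAO charges, at B3LYP-D3(BJ)/def2-SVP. The analysis assigns a C9-N3 bond order of 0.35 at the transition state, a C7-C9 bond order of 0.22 and a C8-N3 bond order of 0.70, and the bond that becomes the alkene shows a C8-C7 bond order of 1.16. Expressed as progress, C7-C9 has made 78% of its change in bond order, while C9-N3 has made 37% of its change in bond order. For the third bond, C8-N3 has made 25% of its change in bond order. Along the whole course the path runs in one stage, and along the path C7-C9 changes before C8-N3. The mean is what bears on the position of the saddle point: on average the three forming and breaking bonds stand at 47% of their change in bond order at the transition state. Regarding that position, the blind forecast that the transition state would be central holds: the transition state is central.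

The charges can be set beside those of the reactant. The methylene next to C8 appears as C7 with a charge of -0.25 e at the reactant end of the path and as C7 with a charge of -0.32 e at the transition state. The nitroso nitrogen appears as N3 with a charge of 0.07 e at the reactant end of the path and as N3 with a charge of 0.02 e at the transition state.

The energies remain, and for them energies are given in electronic energy at ωB97M-V/def2-TZVP//B3LYP-D3(BJ)/def2-SVP in the gas phase, unless something else is named, and a barrier is counted from the minimum at the reactant end of the path. The two ends of the path are separated by a reaction energy of 16.5 kcal/mol in electronic energy between the minima at the two ends of the path at ωB97M-V/def2-TZVP//B3LYP-D3(BJ)/def2-SVP in the gas phase. For the climb to the four-membered saddle point the computation yields a barrier in electronic energy above the minimum at the reactant end of the path at ωB97M-V/def2-TZVP//B3LYP-D3(BJ)/def2-SVP in the gas phase that comes to 66.2 kcal/mol. Set against this value, the blind forecast of 52.0 kcal/mol for the barrier in electronic energy above the minimum at the reactant end of the path at ωB97M-V/def2-TZVP//B3LYP-D3(BJ)/def2-SVP in the gas phase lies 14.2 kcal/mol under the calculated value.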